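The step `C[N+:3](C)([O-:7])[CH2:4][C:1]#[C:8]c1ccccc1Cl>>C[N:3](C)[O:7][C:8](c1ccccc1Cl)=[C:1]=[CH2:4]` asks for one new bond and the loss of one old one: C8-O7 forms and C4-N3 breaks. As drawn, from left to right, this step is a [2,3] shift of propargylamine N-oxides to O-allenyl hydroxylamines.

What else can be read from the drawing? On the left, N3 carries two methyl groups and a formal positive charge, and O7 carries a formal negative charge. C4 is a methylene joined to N3 and to C1, and C1 is triple-bonded to C8, which bears the chlorinated benzene ring. On the right, both formal charges are gone, and the nitrogen and oxygen are still bonded to each other. C1-C4 rises to a double bond. C8-C1, drawn triple on the left, is drawn double on the right. C8, C1 and C4 make up the allene of the product.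

Before anyone quotes a barrier for this change, some questions need answers. How high is the saddle point, and above what? What becomes of the number when the geometries stay and the level changes? Does a continuum around the molecule move it? Where does the step end?

The first demand is a convention. Unless the sentence names something else, read every energy as electronic energy at ωB97M-V/def2-TZVP on geometries from B3LYP-D3(BJ)/def2-SVP in the gas phase and every barrier as measured from the reactant at its lowest located minimum. The step then carries a barrier of 24.9 kcal/mol at ωB97M-V/def2-TZVP//B3LYP-D3(BJ)/def2-SVP in the gas phase, in electronic energy, above the reactant at its lowest located minimum.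

What about the starting point? Following the path from the saddle point toward the reactant side ends in a minimum, and that minimum is a starting point of its own. Counted from it, the same saddle point gives a barrier of 21.7 kcal/mol at ωB97M-V/def2-TZVP//B3LYP-D3(BJ)/def2-SVP in the gas phase, in electronic energy, above the minimum at the reactant end of the path. Each number is meaningful only with its zero named.

Next comes the level. Keep the structures and change only the energy evaluation: what then? With the saddle point and the minima on both sides kept as optimised at B3LYP-D3(BJ)/def2-SVP, the barrier in electronic energy above the reactant at its lowest located minimum in the gas phase comes to 15.0 kcal/mol at B3LYP-D3(BJ)/def2-SVP, 15.4 kcal/mol at B3LYP/6-31G(d), 23.8 kcal/mol at M06-2X/6-31G(d), 17.6 kcal/mol at PBE0-D3(BJ)/def2-SVP and 24.9 kcal/mol at ωB97M-V/def2-TZVP. Each of these values can be held against the level that produced the geometries, so take the comparisons in turn. First, with B3LYP-D3(BJ)/def2-SVP as the reference, B3LYP/6-31G(d)//B3LYP-D3(BJ)/def2-SVP moves the barrier, counted from the reactant at its lowest located minimum, by no more than 0.4 kcal/mol, in electronic energy in the gas phase: the two values count as about the same. Second, with B3LYP-D3(BJ)/def2-SVP as the reference, M06-2X/6-31G(d)//B3LYP-D3(BJ)/def2-SVP gives a barrier, counted from the reactant at its lowest located minimum, that is 8.8 kcal/mol higher, in electronic energy in the gas phase. Third, with B3LYP-D3(BJ)/def2-SVP as the reference, PBE0-D3(BJ)/def2-SVP//B3LYP-D3(BJ)/def2-SVP gives a barrier, counted from the reactant at its lowest located minimum, that is 2.6 kcal/mol higher, in electronic energy in the gas phase.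

One question on the barrier remains, as every value so far belongs to the gas phase. What does a surrounding continuum do to it? One medium comes in two models: going from the gas phase to a conductor-like polarizable continuum model of acetonitrile at B3LYP-D3(BJ)/def2-SVP, in electronic energy, raises the barrier, counted from the reactant at its lowest located minimum, by 3.9 kcal/mol, and going from the gas phase to the SMD (solvation model based on density) continuum model of acetonitrile at B3LYP-D3(BJ)/def2-SVP, in electronic energy, raises the barrier, counted from the reactant at its lowest located minimum, by 2.1 kcal/mol. The other medium, again in two models, completes the set: going from the gas phase to a conductor-like polarizable continuum model of toluene at B3LYP-D3(BJ)/def2-SVP, in electronic energy, raises the barrier, counted from the reactant at its lowest located minimum, by 2.4 kcal/mol, and going from the gas phase to the SMD (solvation model based on density) continuum model of toluene at B3LYP-D3(BJ)/def2-SVP, in electronic energy, raises the barrier, counted from the reactant at its lowest located minimum, by 1.3 kcal/mol.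

Where does the step lead? The path ends with a reaction energy of -19.2 kcal/mol at B3LYP-D3(BJ)/def2-SVP in the gas phase, in electronic energy, between the minima at the two ends of the path. The path closes with a reaction energy of -12.8 kcal/mol at ωB97M-V/def2-TZVP//B3LYP-D3(BJ)/def2-SVP in the gas phase, in electronic energy, between the minima at the two ends of the path.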